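Start with the open chain, `N[C:3](=[C:8]=O)/[CH:2]=[CH:5]\N`. C3 carries an amino group and is joined by a double bond to C8, and C8 in turn is doubly bonded to oxygen, so C3, C8 and that oxygen make up a cumulated unit. On its other side C3 is tied by a single bond to C2, and C2 is doubly bonded to C5, which bears the second amino group. Both reacting ends therefore have something attached: oxygen on C8, nitrogen on C5.

The product is `N[C:3]1=[CH:2][CH:5](N)[C:8]1=O`. Here C5 is joined to C8, so a ring of four carbons has closed, with the carbonyl group still on C8 and an amino group on the carbon at either side of it. The bookkeeping is short. C5-C8 forms. C3-C8 drops to a single bond. C3-C2 rises to a double bond. C2-C5 drops to a single bond. At the saddle point the reacting atoms C3, C2, C5 and C8 form a ring of four atoms.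

Nothing leaves and nothing is added; one molecule simply folds onto itself. How high is the barrier for that closure, and what does the closed ring return in energy? How far does the number depend on the level named beside it?

A word on conventions comes before any number: energies are given in electronic energy at B3LYP-D3(BJ)/def2-SVP in the gas phase, unless something else is named, and a barrier is counted from the minimum at the reactant end of the path. The saddle point and the minima on both sides of it were optimised there, and the other levels are single points on those structures.

For the ring closure the calculation finds a barrier of 29.9 kcal/mol in electronic energy above the minimum at the reactant end of the path at B3LYP-D3(BJ)/def2-SVP in the gas phase. Across the step it gives a reaction energy of -6.1 kcal/mol in electronic energy between the minima at the two ends of the path at B3LYP-D3(BJ)/def2-SVP in the gas phase.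

Next comes the first of the two other levels, with a barrier of 34.4 kcal/mol in electronic energy above the minimum at the reactant end of the path at M06-2X/def2-TZVP//B3LYP-D3(BJ)/def2-SVP in the gas phase. Set against the geometry's own level, in electronic energy in the gas phase, the change from B3LYP-D3(BJ)/def2-SVP to M06-2X/def2-TZVP//B3LYP-D3(BJ)/def2-SVP raises the barrier, counted from the minimum at the reactant end of the path, by 4.5 kcal/mol. The energy balance of the step comes out as a reaction energy of -6.4 kcal/mol in electronic energy between the minima at the two ends of the path at M06-2X/def2-TZVP//B3LYP-D3(BJ)/def2-SVP in the gas phase.

The remaining level yields a barrier of 32.8 kcal/mol in electronic energy above the minimum at the reactant end of the path at ωB97M-V/def2-TZVP//B3LYP-D3(BJ)/def2-SVP in the gas phase. The step as a whole has a reaction energy of -8.8 kcal/mol in electronic energy between the minima at the two ends of the path at ωB97M-V/def2-TZVP//B3LYP-D3(BJ)/def2-SVP in the gas phase. As for the shift, in electronic energy in the gas phase, the change from B3LYP-D3(BJ)/def2-SVP to ωB97M-V/def2-TZVP//B3LYP-D3(BJ)/def2-SVP raises the barrier, counted from the minimum at the reactant end of the path, by 2.9 kcal/mol.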